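In `O=[C:7]1[CH2:9]/[C:5](=C\c2ncco2)[O:2]1>>O=[C:7]=[CH2:9].C(c1ncco1)=[C:5]=[O:2]`, two bonds have to break, C9-C5 and C7-O2, and no pair of atoms that stands apart in the reactant becomes bonded. As drawn, from left to right, this step is a [2+2] cycloreversion of a 4-alkylidene beta-lactone to two ketenes. The reactant holds a four-membered ring in which C7, C9, C5 and O2 follow one another, with O2 joined back to C7. C7 is the carbonyl carbon of the lactone: it carries an oxygen outside the ring by a double bond, and its ring neighbours are C9 and O2. C9 is a methylene carbon with two hydrogens, linking C7 to C5. C5 bears no hydrogen; its ring neighbours are C9 and O2, and outside the ring it has a double bond to a carbon with one hydrogen. That carbon carries the oxazole ring, a five-membered ring of three carbons, one nitrogen and one oxygen, attached through the carbon that lies between its nitrogen and its oxygen. O2 is the ring oxygen, bonded to C7 and C5 alone. The two bonds that break lie opposite each other in the ring and share no atom. The ring opens into two fragments, one with C7 and C9, the other with C5 and O2. C9-C7 rises to a double bond, and O2-C5 rises to a double bond, leaving C7 and C5 each as the central carbon of a new ketene. No hydrogen moves, and the oxazole ring stands unchanged as drawn. Electronic energies in the gas phase, barriers from the reactant at its lowest located minimum; both levels on geometries from B3LYP-D3(BJ)/def2-SVP. -0.3 kcal/mol: by so much this step's barrier moves from M06-2X/def2-TZVP, 40.9 kcal/mol, to ωB97M-V/def2-TZVP, 40.6 kcal/mol. In its class, 55 steps computed alike, the same change comes to +0.5 kcal/mol in the median and to between +0.1 kcal/mol and +1.0 kcal/mol in eight of ten: this step lies under the lower end of that span. Between M06-2X/def2-TZVP and ωB97M-V/def2-TZVP the class's median move is small, +0.5 kcal/mol: on a next step of this class computed alike it is the allowance that counts: 0.5 kcal/mol around the barrier at M06-2X/def2-TZVP with the median added, as in eight of ten or more of these steps. For this step the sum is 41.4 kcal/mol and the barrier at ωB97M-V/def2-TZVP 40.6 kcal/mol: 0.8 kcal/mol apart, outside the allowance; without the median added the miss is 0.3 kcal/mol; this step is itself among the 55 steps counted.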